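One bond has to be made and one broken in `Brc1ccc([CH2:7][C:8][Cl:2])cc1>>Brc1ccc(/[CH:7]=[CH:8]\[Cl:2])cc1`: H7-C8 forms and H7-C7 breaks. As drawn, from left to right, this step is a 1,2-shift of hydrogen in a singlet carbene. The reactant, `[Cl:2][C:8][CH2:7]c1ccc(Br)cc1`, is a chlorocarbene. Its carbene carbon is C8, which has two neighbours, Cl2 and C7. C7 is a methylene carbon with four neighbours: C8, H7, a second hydrogen and a carbon of a six-membered benzene ring. That ring carries a bromine atom para to C7. The product, `[Cl:2]/[CH:8]=[CH:7]\c1ccc(Br)cc1`, is an alkene, a chlorostyrene, and an isomer of the reactant. No atom on either side bears a formal charge. H7 passes from C7 to C8, and C7-C8 rises to a double bond. In the product, C8 has three neighbours: Cl2, the former H7 and C7. C7 also has three: C8, the ring carbon and the second hydrogen. Each alkene carbon therefore bears one hydrogen and one further substituent, chlorine on C8 and the ring on C7. The double bond is drawn with Cl2 and the ring on the same side, which makes the product the Z isomer. Only the level of the energy changes: the geometries are those of B3LYP-D3(BJ)/def2-SVP; by reaction energy is meant the difference between the reactant and the product, each at its lowest located minimum; electronic energies in the gas phase are used throughout. From B3LYP-D3(BJ)/def2-SVP to B3LYP-D3(BJ)/def2-TZVP this step's reaction energy goes from -64.5 kcal/mol to -62.3 kcal/mol; that is a shift of +2.2 kcal/mol. Within the class, over 117 counted steps, shifts run from +0.7 kcal/mol to +2.2 kcal/mol in eight cases of ten, with a median of +1.5 kcal/mol; this step is among those counted and lies at the upper end of that span. On a further step of the class, add 1.5 kcal/mol to the value at B3LYP-D3(BJ)/def2-SVP, and the result estimates its reaction energy at B3LYP-D3(BJ)/def2-TZVP, with a margin of 0.8 kcal/mol (how far the span above reaches from its median); the margin tells how well the one level can stand in for the other in this class, not how accurate either is. For this step the rule yields -64.5 kcal/mol plus 1.5 kcal/mol, that is -63.0 kcal/mol; at B3LYP-D3(BJ)/def2-TZVP the calculation gives -62.3 kcal/mol, 0.7 kcal/mol away, inside the margin.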